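I begin with the step as drawn: `C[CH:6](C)[C:2](=O)[CH:1]1[CH2:4][CH:3]1C>>C[CH:6](C)[CH:1]=[C:2]=O.C[CH:3]=[CH2:4]`. On the left, C2 is a carbonyl carbon with two neighbours besides its oxygen. One neighbour is C6, the branching carbon of an isopropyl group. The other is C1, a member of a three-membered ring. That ring holds C1, C3 and C4. C3 carries a methyl group, and C4 is a methylene.

Now I read across to the right side. C6 ends up on C1, so C1-C6 forms. C6-C2 breaks. C1-C3 breaks and C1-C4 breaks. That opens the ring and leaves C3 and C4 in a separate molecule. C1-C2 rises to a double bond, and C3-C4 rises to a double bond. I count three bonds that break and one that forms.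

I fix the geometry next. The saddle point and the minima on both sides were optimised at B3LYP-D3(BJ)/def2-SVP in gas phase. Every other level is a single point on those geometries. How high is the barrier at each level? How far does each single point stand from the geometry's own level?

Energies are given in electronic energy at B3LYP-D3(BJ)/def2-SVP in the gas phase, unless something else is named, and a barrier is counted from the minimum at the reactant end of the path. I start at the geometry's own level, where the calculation finds a barrier in electronic energy above the minimum at the reactant end of the path at B3LYP-D3(BJ)/def2-SVP in the gas phase that comes to 83.3 kcal/mol. The first single point gives a barrier in electronic energy above the minimum at the reactant end of the path at B3LYP/def2-SVP//B3LYP-D3(BJ)/def2-SVP in the gas phase that comes to 83.7 kcal/mol. The second brings a barrier in electronic energy above the minimum at the reactant end of the path at M06-2X/def2-TZVP//B3LYP-D3(BJ)/def2-SVP in the gas phase that comes to 86.3 kcal/mol. The third comes out with a barrier in electronic energy above the minimum at the reactant end of the path at ωB97M-V/def2-TZVP//B3LYP-D3(BJ)/def2-SVP in the gas phase that comes to 84.1 kcal/mol.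

I turn to the two ends of the path. The right side of the drawn step holds `CC(C)C=C=O` and `C=CC`. I write down a reaction energy of 24.4 kcal/mol in electronic energy between the minima at the two ends of the path at B3LYP-D3(BJ)/def2-SVP in the gas phase. Then comes a reaction energy of 22.7 kcal/mol in electronic energy between the minima at the two ends of the path at B3LYP/def2-SVP//B3LYP-D3(BJ)/def2-SVP in the gas phase. Next stands a reaction energy of 25.5 kcal/mol in electronic energy between the minima at the two ends of the path at M06-2X/def2-TZVP//B3LYP-D3(BJ)/def2-SVP in the gas phase. The last of the four is a reaction energy of 24.6 kcal/mol in electronic energy between the minima at the two ends of the path at ωB97M-V/def2-TZVP//B3LYP-D3(BJ)/def2-SVP in the gas phase.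

Back to the barrier. I set each single point against the geometry's own level, in the same order as before. I take the first one now: in electronic energy in the gas phase, the change from B3LYP-D3(BJ)/def2-SVP to B3LYP/def2-SVP//B3LYP-D3(BJ)/def2-SVP moves the barrier, counted from the minimum at the reactant end of the path, by 0.4 kcal/mol, which counts as about the same. On to the second: in electronic energy in the gas phase, the change from B3LYP-D3(BJ)/def2-SVP to M06-2X/def2-TZVP//B3LYP-D3(BJ)/def2-SVP raises the barrier, counted from the minimum at the reactant end of the path, by 3.0 kcal/mol. I finish with the third: in electronic energy in the gas phase, the change from B3LYP-D3(BJ)/def2-SVP to ωB97M-V/def2-TZVP//B3LYP-D3(BJ)/def2-SVP moves the barrier, counted from the minimum at the reactant end of the path, by 0.8 kcal/mol, which counts as about the same.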